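Which end of the azide goes onto which alkyne carbon? Start with the two molecules. The azide is `Fc1ccc([N:5]=[N+:1]=[N-:6])cc1`: N5 carries the fluorophenyl ring, with the fluorine para to the azide, N1 is the central nitrogen with the formal plus charge, and N6 is the terminal nitrogen with the formal minus charge. The alkyne is `CC(=O)OC[C:2]#[C:3]C`: C2 and C3 are the triple-bonded carbons, C2 carrying the methylene that holds the acetate and C3 carrying a methyl group. Neither molecule is symmetric end to end, so two orientations are possible, and each closes a five-membered ring of three nitrogens and two carbons, a triazole.

Path 2 is drawn as `Fc1ccc([N:5]=[N+:1]=[N-:6])cc1.CC(=O)OC[C:2]#[C:3]C>>CC(=O)OC[c:2]1[n:5](-c2ccc(F)cc2)[n:1][n:6][c:3]1C`. Here N5-C2 and N6-C3 form. The aryl nitrogen is then bonded to the carbon with the acetate arm, and the methyl-bearing carbon is bonded to N6, giving `CC(=O)OCc1c(C)nnn1-c1ccc(F)cc1`. Path 1 is drawn as `Fc1ccc([N:5]=[N+:1]=[N-:6])cc1.CC(=O)OC[C:2]#[C:3]C>>CC(=O)OC[c:2]1[n:6][n:1][n:5](-c2ccc(F)cc2)[c:3]1C`. Here N5-C3 and N6-C2 form. The aryl nitrogen is then bonded to the methyl-bearing carbon, and the carbon with the acetate arm is bonded to N6, giving `CC(=O)OCc1nnn(-c2ccc(F)cc2)c1C`. On either path two bonds form and none is drawn as breaking. The two products are isomers, and the alkyne carbons stay bonded to each other as ring atoms in both.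

Open questions, then. How far has each new bond come at each transition state? Does one new bond stand in front of its companion on either path? How high is each barrier? Does anything in the bonds or the products go along with the barriers?

For bond progress, note that the bond orders are of Wiberg's kind, in the IAO basis, at B3LYP-D3(BJ)/def2-SVP. Take path 2 and its pairing of the aryl nitrogen with the acetate end of the alkyne. N5-C2 has covered 20% of the way to its product bond order at the transition state of path 2, and N6-C3 has covered 24% of the way to its product bond order. Does either bond stand in front here? N6-C3 and N5-C2 are about equally far along at the transition state of path 2.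

Now path 1, with the pairing swapped: the aryl nitrogen meets the methyl end of the alkyne. N5-C3 has covered 19% of the way to its product bond order at the transition state of path 1, and N6-C2 has covered 24% of the way to its product bond order. Same question for this pair. At the transition state of path 1, N6-C2 and N5-C3 are about equally far along.

Next, the heights of the two saddle points. Energies are given in electronic energy at ωB97M-V/def2-TZVP//B3LYP-D3(BJ)/def2-SVP in the gas phase and a barrier is counted from the separated molecules, unless something else is named. Both paths start from the same azide and the same alkyne. Side by side, going from path 2 to path 1 raises the barrier in electronic energy above the separated molecules at ωB97M-V/def2-TZVP//B3LYP-D3(BJ)/def2-SVP in the gas phase by 1.6 kcal/mol, from 17.4 kcal/mol to 19.0 kcal/mol. On these barriers, path 2 is favoured over path 1, of the paths computed.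

Back to the bonds, with the barriers in place. How do the two saddle points compare in overall bond progress? The two paths are about the same in the mean share of their change in bond order that the two forming bonds have made and the synchronicity, all at the transition state. Where do they stand along their paths? The transition state is early in both paths.

What does differ between the paths is the connection: the methyl group and the acetate arm trade places around the ring relative to the aryl nitrogen. Does that swap show up in the energy of the products? The reaction energy in electronic energy between the separate, relaxed molecules of the two sides at ωB97M-V/def2-TZVP//B3LYP-D3(BJ)/def2-SVP in the gas phase on path 2, -73.2 kcal/mol, is higher than that on path 1, -74.6 kcal/mol. Last item, to read beside the gap from before: the barrier in electronic energy above the separated molecules at B3LYP-D3(BJ)/def2-SVP in the gas phase on path 1, 13.3 kcal/mol, is higher than that on path 2, 11.2 kcal/mol.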